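The question is how high the barrier of the step below stands and what its transition state looks like, judged first from the structures alone and then by calculation.

The forecaster could see the structures, the bonds that change, the level and the medium; it could see no number from the calculation. The step as drawn is `COC(=O)[N-:6][N+:3](C)=[CH2:9].C/[CH:5]=[CH:2]/[N+](=O)[O-]>>COC(=O)[N:6]1[N:3](C)[CH2:9][C@@H:5](C)[C@@H:2]1[N+](=O)[O-]`. The step drawn here, read from left to right, is a 1,3-dipolar cycloaddition of an azomethine imine to an alkene. Partner A is `[CH2:9]=[N+:3](C)[N-:6]C(=O)OC`, which bears N3, N6 and C9, and partner B is `C/[CH:5]=[CH:2]/[N+](=O)[O-]`, which bears C2 and C5. In partner A the methylene carbon C9 is doubly bound to N3, which bears a methyl group and a positive charge, and N3 is joined to N6, which bears the ester group and a negative charge. In partner B a double bond joins C5, which carries a methyl group, to C2, which carries the nitro group. Two bonds form, C9-C5 and N6-C2, while C9-N3 and C5-C2 each drop to a single bond. The product `COC(=O)N1[C@@H]([N+](=O)[O-])[C@H](C)CN1C` holds a five-membered ring.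

The forecaster reasoned that the nitro group would pull electron density from C2 and leave C5 as the carbon open to a nucleophile. It reasoned that the ester group would tame N6 and shift the reactive frontier density of partner A toward C9. The forecaster concluded that C9 reaching toward C5 would be the main interaction. It expected C9-C5 to be well advanced at the transition state and expected N6-C2 to stay much longer. The forecaster pictured N6-C2 as held mostly by electrostatic attraction. It reasoned that the complementary polarization of the partners would keep the barrier in check. The forecaster guessed one figure for that barrier and one length for each forming bond. It concluded that one bond partly formed and the other barely begun would place the transition state early.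

Now to the calculation. The optimised saddle point has a single imaginary frequency of 316i cm-1, and the path runs in one stage. Its geometry comes next, with a C9-C5 distance of 2.12 Å at the transition state. The forecast of 2.15 Å for C9-C5 turned out 0.03 Å too long, which counts as a hit. The other forming bond stands at an N6-C2 distance of 2.32 Å. The forecast of 2.55 Å for N6-C2 turned out 0.23 Å too long. The finished ring has a C9-C5 distance of 1.55 Å at the product end of the path and an N6-C2 distance of 1.42 Å.

For the electronic side of these bonds, the bond orders are of Wiberg's kind, in the IAO basis and the charges are IAO charges, at B3LYP-D3(BJ)/def2-SVP. At the saddle point the forming bonds show a bond order of 0.42 for C9-C5 at the transition state and a bond order of 0.24 for N6-C2. The two bonds drawn double in the reactants carry a bond order of 1.34 for C9-N3 and a bond order of 1.45 for C5-C2. Set on the way from reactants to product, C9-C5 has covered 43% of the way to its product bond order, and N6-C2 has covered 23% of the way to its product bond order. The two forming bonds have made 33% of their change in bond order on average, with a synchronicity of 0.69 at the transition state. At the transition state, C9-C5 is further along than N6-C2, and along the path C9-C5 changes before N6-C2. In the motion across the saddle point, C9-C5 makes up 82% of the stretching of the two forming bonds in the imaginary mode, and N6-C2 makes up 18% of the stretching of the two forming bonds in the imaginary mode. The atoms of the new ring carry charges as well: N6 has a charge of -0.40 e on N6 at the reactant end of the path beside a charge of -0.28 e on N6 at the transition state. C5 has a charge of -0.08 e on C5 at the reactant end of the path beside a charge of -0.13 e on C5 at the transition state. On the position of the saddle point along the path, the blind forecast that the transition state would be early holds: the transition state is early.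

The energies remain. Unless the sentence names something else, read every energy as electronic energy at ωB97M-V/def2-TZVP on geometries from B3LYP-D3(BJ)/def2-SVP in the gas phase and every barrier as measured from the separated molecules. For the frontier orbitals of the two partners, the gap from the HOMO of partner A to the LUMO of partner B at B3LYP-D3(BJ)/def2-SVP, 3.6 eV, is smaller than the gap from the HOMO of partner B to the LUMO of partner A at B3LYP-D3(BJ)/def2-SVP, 6.4 eV. Each partner pays for the shape it takes at the saddle point, and the electronic distortion energy of partner A at B3LYP-D3(BJ)/def2-SVP in the gas phase, 10.6 kcal/mol, and that of partner B, 9.8 kcal/mol, are about the same. Against that cost stands an electronic interaction energy of -24.2 kcal/mol between the two distorted partners at the transition state at B3LYP-D3(BJ)/def2-SVP in the gas phase. For the step as a whole the calculation has a reaction energy that comes to -54.2 kcal/mol in electronic energy between the separate, relaxed molecules of the two sides at ωB97M-V/def2-TZVP//B3LYP-D3(BJ)/def2-SVP in the gas phase. The climb to the saddle point comes out as a barrier of 4.0 kcal/mol in electronic energy above the separated molecules at ωB97M-V/def2-TZVP//B3LYP-D3(BJ)/def2-SVP in the gas phase. The blind forecast of 13.0 kcal/mol for the barrier in electronic energy above the separated molecules at ωB97M-V/def2-TZVP//B3LYP-D3(BJ)/def2-SVP in the gas phase turned out 9.0 kcal/mol too high.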